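`O=C[C:2]([CH:6]=[CH2:8])=[CH2:1].CC/[CH:5]=[N:9]/C`

In both reactions the same imine, `CC/C=N/C`, meets a diene that carries one group on C2. The formyl member, drawn with its labels, is `O=C[C:2]([CH:6]=[CH2:8])=[CH2:1].CC/[CH:5]=[N:9]/C>>CC[C@@H:5]1[CH2:1][C:2](C=O)=[CH:6][CH2:8][N:9]1C`. The bonds that form are C1-C5 and C8-N9. C5-N9 drops to a single bond, as do C1-C2 and C6-C8, and C2-C6 rises to a double bond. The product is a six-membered ring holding one nitrogen.

Only the group on C2 differs: the diene `[CH2:8]=[CH:6][C:2](=[CH2:1])C=O` bears a formyl group, the diene `[CH2:8]=[CH:6][C:2](=[CH2:1])OC` a methoxy group. C2 forms neither of the new bonds, yet it is bonded directly to C1, one end of the diene. C8, the other end, stands two bonds away from C2. How high is the barrier with each group? Does the exchange on C2 reach the new bond at C1 and the new bond at C8 alike? Where does each reaction end?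

For the energies, here the level is ωB97M-V/def2-TZVP//B3LYP-D3(BJ)/def2-SVP in the gas phase, energies are told in electronic energy and a barrier is measured from the separated molecules, save where something else is named. Each member's transition state is the endo one; the exo paths are not compared here. In the calculation, going from the formyl member to the methoxy member raises the barrier in electronic energy above the separated molecules at ωB97M-V/def2-TZVP//B3LYP-D3(BJ)/def2-SVP in the gas phase by 3.6 kcal/mol, from 24.2 kcal/mol to 27.8 kcal/mol.

At each transition state the bond to examine next is C1-C5, whose carbon C1 is attached to the changed position. C8-N9 then comes into view, at the other end of the diene. For the progress of both bonds, by bond order is meant the Wiberg bond order in the IAO basis, at B3LYP-D3(BJ)/def2-SVP. Set side by side, the two members are about the same in the C1-C5 distance, the C8-N9 distance, the share of its change in bond order that C1-C5 has made and the share of its change in bond order that C8-N9 has made, all at the transition state. Inside each member, the two new bonds can also be compared directly. With the formyl group, C8-N9 and C1-C5 are about equally far along at the transition state of the formyl member. With the methoxy group, C1-C5 and C8-N9 are about equally far along at the transition state of the methoxy member. As for the position on the path, the transition state is early in both members.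

The two paths end at the rings `CC[C@@H]1CC(C=O)=CCN1C` and `CC[C@H]1CC(OC)=CCN1C`, and the reaction energy in electronic energy between the separate, relaxed molecules of the two sides at ωB97M-V/def2-TZVP//B3LYP-D3(BJ)/def2-SVP in the gas phase for the formyl member, -36.7 kcal/mol, is lower than that for the methoxy member, -32.5 kcal/mol. A second look at the barriers comes from the method used for the geometries: the barrier in electronic energy above the separated molecules at B3LYP-D3(BJ)/def2-SVP in the gas phase for the methoxy member, 21.6 kcal/mol, is higher than that for the formyl member, 18.2 kcal/mol.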